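`C(CC[N:1]([C@H]1COc2ccccc2-c2n(C1)c1c(ccc(c1)C(=O)O)c2C1CCCCC1)CCC[CH2:2][Br:5])N(C)C`

N1-C2 and C2-Br5 are the two bonds at stake in `C(CC[N:1]([C@H]1COc2ccccc2-c2n(C1)c1c(ccc(c1)C(=O)O)c2C1CCCCC1)CCC[CH2:2][Br:5])N(C)C>>CN(C)CCC[N+:1]1([C@H]2COc3ccccc3-c3n(C2)c2cc(ccc2c3C2CCCCC2)C(=O)O)CCC[CH2:2]1.[Br-:5]`. N1-C2 forms and C2-Br5 breaks. The drawing shows a cyclisation in which an amine expels bromide from its own chain.

What sits on the reacting atoms? N1 is a neutral amine nitrogen with three carbon groups: a three-carbon chain capped by a dimethylamino group, a four-carbon chain, and a ring carbon of the fused ring system. C2 is the methylene at the tip of that four-carbon chain, and it carries Br5. In the product, N1 bears four carbon groups and a positive charge, and bromide stands apart as an anion. The product holds a new five-membered ring of one nitrogen and four carbons. The dimethylamino group, the cyclohexyl group and the carboxylic acid keep all their bonds.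

How long is the bond that has to go? The computation returns C2-Br5 measuring 1.95 Å at the reactant end of the path. And what do the two bonds look like at the transition state? The optimised structure there has N1-C2 at 2.00 Å and C2-Br5 at 2.56 Å in the transition state. For the new bond, the comparison on the other side is N1-C2 measuring 1.52 Å at the path's end.

How much bonding does each of the two carry in the saddle-point structure? Here the bond orders are Wiberg's, by GFN2-xTB. The computed values are an N1-C2 bond order of 0.36 in the transition structure and a C2-Br5 bond order of 0.51.

What is the barrier? For the energies, barriers count from the reactant-side minimum, in gas-phase electronic energy, save where noted. Both energies and geometries come from a neural network potential named OrbMol v2. The climb comes out as a 30.4 kcal/mol barrier. And where does the step finish? It comes with a reaction energy of 5.5 kcal/mol from start to end of the path, with the products together as an ion pair. The path was traced from one initial conformer. The potential approximates ωB97M-V/def2-TZVPD. The reaction energy is uphill only because nothing solvates the ions in the gas phase: in a polar solvent such a ring closure runs downhill, to the ammonium salt.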